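Here is today's step, with the reacting atoms labelled: `F[C:9]1=[CH:6][C@@H:7]2[CH:5]=[CH:11][C@H:3]1[CH2:2][CH2:1]2>>F[c:9]1[cH:6][cH:7][cH:5][cH:11][cH:3]1.[CH2:2]=[CH2:1]`. The forecaster thought that the ring bearing the fluorine should end up as an arene and that the two-carbon bridge should leave as ethylene. The step drawn here, read from left to right, is a retro-Diels-Alder loss of an alkene from a bicyclooctadiene to an arene.

What can you read off the drawing for yourself? The six-membered ring runs C9, C6, C7, C5, C11, C3, with the fluorine on C9. It holds two double bonds, C6-C9 and C11-C5. C7 and C3 are the bridgeheads, and two methylene carbons, C1 and C2, join them. Which bonds must go? C7-C1 and C3-C2 break, and those are the two single bonds that tie the bridge to the ring. C2-C1 rises to a double bond in the departing ethylene.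

How high should the climb be? The forecaster reasoned that cleaving two carbon-carbon single bonds at once would cost energy, even with the large driving force it expected. It reasoned that the fluorine should lower the barrier only slightly.

What about the breaking bonds at the saddle point? One would expect them to stretch by close to the same amount, since they look nearly equivalent. The forecaster reasoned that C3-C2 should end up a little longer than C7-C1, since C3 would feel the neighbouring fluorine and should loosen slightly more readily. Finally, the forecaster judged that so exothermic a step should have an early transition state.

Now the calculation. Energies are given in electronic energy at ωB97M-V/def2-TZVP//B3LYP-D3(BJ)/def2-SVP in the gas phase, unless something else is named, and a barrier is counted from the reactant at its lowest located minimum. How high is the climb? The calculation gives a barrier of 35.3 kcal/mol in electronic energy above the reactant at its lowest located minimum at ωB97M-V/def2-TZVP//B3LYP-D3(BJ)/def2-SVP in the gas phase. The blind forecast of 36.0 kcal/mol for the barrier in electronic energy above the reactant at its lowest located minimum at ωB97M-V/def2-TZVP//B3LYP-D3(BJ)/def2-SVP in the gas phase came out 0.7 kcal/mol too high, which counts as a hit. For the whole step, from left side to right side, you find a reaction energy in electronic energy between the separate, relaxed molecules of the two sides at ωB97M-V/def2-TZVP//B3LYP-D3(BJ)/def2-SVP in the gas phase that comes to -0.8 kcal/mol. In electronic energy at this level, the step is less exothermic than the forecaster expected. The structure at the top of the climb has a single imaginary frequency of 563i cm-1.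

Where do the two bonds begin? The optimised reactant has C7-C1 at 1.57 Å at the reactant end of the path and C3-C2 at 1.57 Å. And at the saddle point? On the side of C7 you see C7-C1 at 2.10 Å at the transition state. The forecast of 2.22 Å for C7-C1 came out 0.12 Å too long, which counts as a hit. Across the ring, at C3, the structure has C3-C2 at 2.10 Å. The forecast of 2.27 Å for C3-C2 came out 0.17 Å too long.

How has the bonding changed by then? By bond order is meant the Wiberg bond order in the IAO basis, by charge the IAO charge, at B3LYP-D3(BJ)/def2-SVP. The two breaking bonds show C7-C1 with a bond order of 0.48 at the transition state and C3-C2 with a bond order of 0.48. The bridge itself has C2-C1 with a bond order of 1.42. Around C7 you read C7-C6 with a bond order of 1.20 and C7-C5 with a bond order of 1.20. Around C3 you read C9-C3 with a bond order of 1.18 and C3-C11 with a bond order of 1.20. The two double bonds of the drawn ring stand with C6-C9 with a bond order of 1.61 and C11-C5 with a bond order of 1.68.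

What does the motion over the top look like? C7-C1 makes up 50% of the stretching of the two breaking bonds in the imaginary mode, and C3-C2 makes up 50% of the stretching of the two breaking bonds in the imaginary mode. The path has a single stage, and along the path C7-C1 and C3-C2 change together.

What of the charges? On the bridge, the calculation has C2 with a charge of -0.23 e at the reactant end of the path and C2 with a charge of -0.27 e at the transition state. Its partner carbon shows C1 with a charge of -0.23 e at the reactant end of the path and C1 with a charge of -0.28 e at the transition state. At one bridgehead you have C7 with a charge of -0.11 e at the reactant end of the path and C7 with a charge of -0.10 e at the transition state. At the other you have C3 with a charge of -0.14 e at the reactant end of the path and C3 with a charge of -0.14 e at the transition state.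

Last question: how far along the path does the saddle point lie? C7-C1 stands at 50% of its change in bond order, and C3-C2 stands at 49% of its change in bond order. The two breaking bonds have made 50% of their change in bond order on average. The blind forecast that the transition state would be early does not hold: the transition state is central.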